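Student: What happens when these two molecules meet, `CC(=O)[CH:2]=[N+:8]=[N-:7].COC(OC)/[CH:9]=[CH:4]/C>>COC(OC)[C@@H:9]1[N:7]=[N:8][C@H:2](C(C)=O)[C@H:4]1C`, how high is the barrier, and what does the transition state look like?

Tutor: The forecaster reasoned straight away that the acetyl group on C2 should pull electron density out of the dipole and lower its frontier orbitals. Let us set the scene before we follow that thought. The step drawn here, read from left to right, is a 1,3-dipolar cycloaddition of a diazo compound to an alkene. Partner A is `CC(=O)[CH:2]=[N+:8]=[N-:7]`, which bears C2, N7 and N8, and partner B is `C/[CH:4]=[CH:9]/C(OC)OC`, which bears C4 and C9.

Now read the drawing. The acetyl group stands on C2, the dimethoxymethyl group on C9 and the methyl group on C4. Two bonds form, C2-C4 and N7-C9, and they close a five-membered ring through C2, N8, N7, C9 and C4. In the same step C2-N8 drops to a single bond and C4-C9 drops to a single bond.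

Back to the forecaster's line of thought. The forecaster mistakenly reasoned that the acetal oxygen lone pairs should raise the alkene orbital mostly at C4, when in fact a saturated carbon keeps them out of conjugation with the double bond. From that mistaken premise it concluded that partner A should react through its electron-poor end with an electron-rich alkene, and it was probably also wrong to take C2 for that end, which in a diazo compound is usually the terminal nitrogen. It expected the strongest orbital match at C2-C4, and it expected N7-C9 to trail as the longer and looser contact. The forecaster judged that the alkene would be only moderately activated. The forecaster reasoned that the trans double bond should resist attack at both carbons, and that partner A should be a relatively stabilized dipole. It expected a normal barrier above the complex of the partners, somewhat above the range for the most reactive partners. It pictured a transition state in the central range, leaning neither way.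

Now for the calculation, starting with the two new contacts. The optimised structure has C2-C4 measuring 2.21 Å at the transition state. The forecast of 2.20 Å for C2-C4 was 0.01 Å too short, which counts as a hit. The second contact comes next, and here the computed saddle point shows N7-C9 measuring 2.21 Å. The forecast of 2.50 Å for N7-C9 was 0.29 Å too long. The finished ring has C2-C4 measuring 1.54 Å at the product end of the path and N7-C9 measuring 1.49 Å.

How far have the bonds come at that point? Bond orders are Wiberg bond orders in the IAO basis and charges are IAO charges, at B3LYP-D3(BJ)/def2-SVP. The saddle point carries a bond order of 0.35 for C2-C4 at the transition state and a bond order of 0.33 for N7-C9. Alongside them stand a bond order of 1.23 for C2-N8, a bond order of 1.51 for C4-C9 and a bond order of 2.27 for N8-N7. On average the two forming bonds stand at 35% of their change in bond order, with a synchronicity of 0.97 at the transition state. The blind forecast that the transition state would be central does not hold: the transition state is early. Along the whole route, the path runs in one stage.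

The frontier orbitals are the next thing to look at. The gap from the HOMO of partner A to the LUMO of partner B at B3LYP-D3(BJ)/def2-SVP, 7.2 eV, is larger than the gap from the HOMO of partner B to the LUMO of partner A at B3LYP-D3(BJ)/def2-SVP, 4.7 eV.

Now we can turn to energies. From here on, unless the sentence names something else, read every energy as free energy (harmonic, 1 atm) at ωB97M-V/def2-TZVP on geometries from B3LYP-D3(BJ)/def2-SVP in the gas phase and every barrier as measured from the complex of the two partners. Bending each partner into its saddle-point shape has a price: the electronic distortion energy of partner A at B3LYP-D3(BJ)/def2-SVP in the gas phase, 23.6 kcal/mol, is larger than that of partner B, 10.5 kcal/mol. Against that stands an electronic interaction energy of -21.9 kcal/mol between the two distorted partners at the transition state at B3LYP-D3(BJ)/def2-SVP in the gas phase.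

Next, the surrounding medium. At B3LYP-D3(BJ)/def2-SVP, in electronic energy, the SMD (solvation model based on density) continuum model of toluene in place of the gas phase raises the barrier, counted from the separated molecules, by 1.5 kcal/mol. At B3LYP-D3(BJ)/def2-SVP, in electronic energy, the SMD (solvation model based on density) continuum model of acetonitrile in place of the gas phase raises the barrier, counted from the separated molecules, by 2.0 kcal/mol.

The step as a whole comes with a -20.0 kcal/mol reaction energy between the minima at the two ends of the path, in free energy (harmonic, 1 atm) at ωB97M-V/def2-TZVP//B3LYP-D3(BJ)/def2-SVP in the gas phase.

That leaves the height of the pass itself. With the saddle point and the minima on both sides kept as optimised at B3LYP-D3(BJ)/def2-SVP, the barrier in free energy (harmonic, 1 atm) above the complex of the two partners in the gas phase comes to 24.9 kcal/mol at B3LYP-D3(BJ)/def2-SVP, 23.7 kcal/mol at PBE0-D3(BJ)/def2-SVP, 25.0 kcal/mol at PBE0-D3(BJ)/def2-TZVP, 27.2 kcal/mol at ωB97X-D/def2-SVP and 27.1 kcal/mol at ωB97M-V/def2-TZVP. The blind forecast of 22.0 kcal/mol for the barrier in free energy (harmonic, 1 atm) above the complex of the two partners at ωB97M-V/def2-TZVP//B3LYP-D3(BJ)/def2-SVP in the gas phase was 5.1 kcal/mol too low.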